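Problem. Take the step `C[C:5](=O)[N:1](C)N[CH:8]=O>>C[N:1]1N[C:8]1=O.C[CH:5]=O`. How high is the barrier, and how far along do N1-C8 and C8-H8 stand relative to each other at the transition state? Bond orders (Wiberg, IAO basis) and IAO charges are ours, at B3LYP-D3(BJ)/def2-SVP on the geometries of the RGD1 data set. The saddle point and the energies are that set's own: electronic energies at B3LYP-D3/TZVP in the gas phase, each side as the set optimised it, each molecule on its own. The set assigned the saddle point to this reaction with a trained classifier, and it reports no path followed from it at a DFT level.

Solution. What has to be known before anything else? Which bonds change. In the reactant N1 carries the acetyl carbon C5, and the formyl carbon C8 carries H8. In the products N1 sits in a three-membered ring with C8, and the former H8 sits on C5 of the aldehyde. So N1-C5 breaks, C8-H8 breaks, N1-C8 forms and C5-H8 forms. The reacting atoms N1, C5, H8 and C8 form a ring of four atoms at the transition state.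

What would one say without a computer? The forecaster reasoned that the small ring of the product should be costly to make. It thought that a four-centre exchange should add a large cost of its own, so the barrier was expected to be high. The forecaster pictured the hydrogen between its two carbons, and it expected H8 to sit somewhat nearer to C5. For N1-C8 the forecaster assumed that ring closure would fall somewhat behind the hydrogen transfer, so it expected a long contact between these two atoms.

How high is the climb? The calculation finds a barrier of 99.2 kcal/mol above the reactant. On that height: the blind forecast of 95.0 kcal/mol for the barrier came out 4.2 kcal/mol too low. What do the two sides differ by? The products stand at a reaction energy that comes to 57.3 kcal/mol. The way back has a 41.9 kcal/mol reverse barrier above the separate products.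

Where are the atoms at the saddle point? The optimised structure has lengths of 1.35 Å for C5-H8 and 1.54 Å for N1-C8 and 1.51 Å for C8-H8 and 1.68 Å for N1-C5 at the transition state. The forecast of 1.35 Å for C5-H8 came out exactly right, which counts as a hit. As for the closing ring bond, the forecast of 1.95 Å for N1-C8 came out 0.41 Å too long.

How far has each of the two bonds at C8 changed? In bond order, N1-C8 has made 65% of its change in bond order, and C8-H8 has made 64% of its change in bond order.

In short: a barrier of 99.2 kcal/mol above the reactant at B3LYP-D3/TZVP; N1-C8 and C8-H8 equally far along at the transition state.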